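Question: for the cycloaddition `O=[N+]([O-])/[CH:8]=[CH:6]/[CH:3]=[CH2:7].CC(=O)[C:2](C)=[CH2:5]>>CC(=O)[C@@:2]1(C)[CH2:7][CH:3]=[CH:6][C@@H:8]([N+](=O)[O-])[CH2:5]1`, how high is the barrier at each of several levels of theory when the structures are kept as optimised at B3LYP-D3(BJ)/def2-SVP?

Answer. Start with the groups on the reacting atoms. In `O=[N+]([O-])/[CH:8]=[CH:6]/[CH:3]=[CH2:7]` the nitro group stands on C8, one end of the four-carbon chain C8, C6, C3, C7; the other end, C7, is an unsubstituted methylene. In `CC(=O)[C:2](C)=[CH2:5]` C2 bears both a methyl group and an acetyl group, while C5 is a plain methylene end. The product `CC(=O)[C@@:2]1(C)[CH2:7][CH:3]=[CH:6][C@@H:8]([N+](=O)[O-])[CH2:5]1` is a six-membered carbocycle in which C2 is joined to C7 and C5 to C8. Two new bonds are therefore needed: C7-C2 forms and C8-C5 forms. Within the chain, C7-C3 drops to a single bond, C6-C8 drops to a single bond, and C3-C6 rises to a double bond. In the second molecule C2-C5 drops to a single bond. At the saddle point the reacting atoms form a ring of six atoms, the approach is endo, and the four-carbon chain is s-cis.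

The saddle point and the minima on both sides were optimised at one level only; each further level is a single point on those structures. What is open: how high is the barrier at the geometry's own level, what does each other level give for it, and by how much and which way does each differ from the first?

On conventions, energies are given in electronic energy at B3LYP-D3(BJ)/def2-SVP in the gas phase, unless something else is named, and a barrier is counted from the separated molecules. For the barriers, keeping the structures of the saddle point and of the minima on both sides as B3LYP-D3(BJ)/def2-SVP gave them, the barrier in electronic energy above the separated molecules in the gas phase is 11.5 kcal/mol at B3LYP-D3(BJ)/def2-SVP, 23.6 kcal/mol at B3LYP/6-31G(d), 14.2 kcal/mol at M06-2X/6-31G(d), 17.9 kcal/mol at M06-2X/def2-TZVP, 9.7 kcal/mol at PBE0-D3(BJ)/def2-SVP and 17.7 kcal/mol at ωB97X-D/6-311+G(d,p).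

Next the reaction energies, in the same order of levels. The geometry's own level yields a reaction energy of -41.1 kcal/mol in electronic energy between the separate, relaxed molecules of the two sides at B3LYP-D3(BJ)/def2-SVP in the gas phase. Then comes a reaction energy of -29.7 kcal/mol in electronic energy between the separate, relaxed molecules of the two sides at B3LYP/6-31G(d)//B3LYP-D3(BJ)/def2-SVP in the gas phase. The following two entries are a reaction energy of -47.7 kcal/mol in electronic energy between the separate, relaxed molecules of the two sides at M06-2X/6-31G(d)//B3LYP-D3(BJ)/def2-SVP in the gas phase and a reaction energy of -41.5 kcal/mol in electronic energy between the separate, relaxed molecules of the two sides at M06-2X/def2-TZVP//B3LYP-D3(BJ)/def2-SVP in the gas phase. The remaining two are a reaction energy of -51.4 kcal/mol in electronic energy between the separate, relaxed molecules of the two sides at PBE0-D3(BJ)/def2-SVP//B3LYP-D3(BJ)/def2-SVP in the gas phase and a reaction energy of -44.8 kcal/mol in electronic energy between the separate, relaxed molecules of the two sides at ωB97X-D/6-311+G(d,p)//B3LYP-D3(BJ)/def2-SVP in the gas phase.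

Now the shifts of the barrier against the geometry's own level. In electronic energy in the gas phase, the change from B3LYP-D3(BJ)/def2-SVP to B3LYP/6-31G(d)//B3LYP-D3(BJ)/def2-SVP raises the barrier, counted from the separated molecules, by 12.1 kcal/mol. In electronic energy in the gas phase, the change from B3LYP-D3(BJ)/def2-SVP to M06-2X/6-31G(d)//B3LYP-D3(BJ)/def2-SVP raises the barrier, counted from the separated molecules, by 2.7 kcal/mol. In electronic energy in the gas phase, the change from B3LYP-D3(BJ)/def2-SVP to M06-2X/def2-TZVP//B3LYP-D3(BJ)/def2-SVP raises the barrier, counted from the separated molecules, by 6.4 kcal/mol. In electronic energy in the gas phase, the change from B3LYP-D3(BJ)/def2-SVP to PBE0-D3(BJ)/def2-SVP//B3LYP-D3(BJ)/def2-SVP lowers the barrier, counted from the separated molecules, by 1.8 kcal/mol. In electronic energy in the gas phase, the change from B3LYP-D3(BJ)/def2-SVP to ωB97X-D/6-311+G(d,p)//B3LYP-D3(BJ)/def2-SVP raises the barrier, counted from the separated molecules, by 6.2 kcal/mol.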